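`C[C:5]1=[CH:4][CH2:9][S:7](=O)(=O)[CH2:10][CH:1]=[C:3]1C1OCCO1`

C9-S7 and C10-S7 are the bonds that have to break in `C[C:5]1=[CH:4][CH2:9][S:7](=O)(=O)[CH2:10][CH:1]=[C:3]1C1OCCO1>>C/[C:5]([CH:4]=[CH2:9])=[C:3](\C1OCCO1)[CH:1]=[CH2:10].O=[S:7]=O`.

The step drawn here, read from left to right, is a cheletropic loss of sulfur dioxide from a 2,7-dihydrothiepine 1,1-dioxide to a hexa-1,3,5-triene whose middle double bond is cis along the chain. In the triene that forms, the chain runs cis through the middle double bond, so the two other groups on that bond, one of them a methyl group, stand cis to each other; whether the bond is labelled E or Z depends only on the priority ranks of its groups.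

What is the reactant? It is a ring of seven atoms, six carbons and one sulfur. From S7 the ring runs through C9, C4, C5, C3, C1 and C10 and closes on S7 again. The ring's double bonds are C4-C5 and C3-C1, and C5-C3 is the single bond between them. S7 carries two oxygens, each doubly bonded to it.

What sits on the ring carbons? C5 carries a methyl group. C3 carries a dioxolane ring, joined through the carbon between that ring's two oxygens. C4 and C1 carry one hydrogen each.

What stands at the atoms bonded to the sulfur? C9 and C10 are methylene carbons, each with two hydrogens. The one carbon neighbour of C9 is C4, and the one carbon neighbour of C10 is C1.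

What are the products? One is sulfur dioxide, made up of S7 and its two oxygens and bonded to no carbon. The other is an open chain of six carbons with C9 and C10 as its two ends, each a terminal methylene group.

Which bonds are new on the product side? No pair of atoms gains a bond that the reactant lacks. C9-C4 rises to a double bond, C5-C3 rises to a double bond, and C1-C10 rises to a double bond. C4-C5 drops to a single bond, and C3-C1 drops to a single bond.

The geometries come from B3LYP-D3(BJ)/def2-SVP and stay the same at both levels; each reaction energy is taken between the separate, relaxed molecules of the two sides; the comparison is of electronic energies in the gas phase. At B3LYP-D3(BJ)/def2-SVP this step's reaction energy is 20.0 kcal/mol; at B3LYP-D3(BJ)/def2-TZVP it is 23.2 kcal/mol: the reaction energy shifts by +3.2 kcal/mol. Within the class, over 137 counted steps, the same change of level shifts the reaction energy by +3.2 kcal/mol in the median, by +1.7 kcal/mol to +3.9 kcal/mol in eight of ten; this step, one of those counted, lies inside that span. For a further step of this class, the class's rule gives its reaction energy at B3LYP-D3(BJ)/def2-TZVP as the one at B3LYP-D3(BJ)/def2-SVP plus 3.2 kcal/mol; the margin is 1.5 kcal/mol, that span's farthest reach from its median; that margin is on the change of level alone. Worked on this step, 20.0 kcal/mol plus 3.2 kcal/mol makes 23.2 kcal/mol: the value at B3LYP-D3(BJ)/def2-TZVP, to the tenth.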